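On seeing `CC[C@]1(C(=O)OC)C[C@@H:1]2[N:9]=[N:2][C@@:6]1(C)[N:7]=[N:4]2>>CC[C@]1(C(=O)OC)C[CH:1]=[N:9][N:2]=[C:6]1C.[N:4]#[N:7]`, the forecaster reasoned that a very stable small molecule would leave and that the step would have a large driving force.

As drawn, from left to right, this step is a retro-Diels-Alder loss of dinitrogen from the bicyclic adduct of an azine and an alkene.

The drawing can be read in plain terms. The reactant is a bicycle with C1 and C6 as its bridgeheads, and three bridges join these two carbons. One bridge is N9 and N2, held by a double bond. A second is N7 and N4, also held by a double bond. The third is all carbon: a methylene group bonded to C1, and a ring carbon bonded to C6 that bears the ethyl group and the ester group. C6 also bears a methyl group, while C1 bears a hydrogen.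

Two bonds break, C6-N7 and N4-C1, and N7-N4 ends as the triple bond of dinitrogen. The bridge that stays is rewired: C1-N9 rises to a double bond, C6-N2 rises to a double bond, and N9-N2 drops to a single bond. The organic product is a six-membered ring.

The forecaster reasoned that the two bridgehead carbons would be released into a planar conjugated system. It thought that the developing conjugation should lower the transition state, and it judged the barrier on those grounds. For the geometry, the forecaster reasoned that the bond at the quaternary carbon C6 would stretch further than the bond at C1. It argued that C1 was a secondary carbon with only a hydrogen and the methylene neighbour. The forecaster expected a central transition state because the bonds would stretch only partway before the conjugation took over.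

Now to the calculation, and to energies. Energies are given in electronic energy at ωB97M-V/def2-TZVP//B3LYP-D3(BJ)/def2-SVP in the gas phase, unless something else is named, and a barrier is counted from the reactant at its lowest located minimum. The overall step comes with a reaction energy in electronic energy between the separate, relaxed molecules of the two sides at ωB97M-V/def2-TZVP//B3LYP-D3(BJ)/def2-SVP in the gas phase that comes to -36.8 kcal/mol. The medium is the next thing to settle for the climb to the transition state. Going from the gas phase to the SMD (solvation model based on density) continuum model of toluene at B3LYP-D3(BJ)/def2-SVP, in electronic energy, moves the barrier, counted from the reactant at its lowest located minimum, by 0.3 kcal/mol, which counts as about the same. Going from the gas phase to the SMD (solvation model based on density) continuum model of acetonitrile at B3LYP-D3(BJ)/def2-SVP, in electronic energy, moves the barrier, counted from the reactant at its lowest located minimum, by 0.6 kcal/mol, which counts as about the same. Back in the gas phase, the choice of functional and basis set comes into view. The barrier in electronic energy above the reactant at its lowest located minimum in the gas phase, always with the saddle point and the minima on both sides as optimised at B3LYP-D3(BJ)/def2-SVP, comes to 9.8 kcal/mol at B3LYP-D3(BJ)/def2-SVP, 9.8 kcal/mol at B3LYP-D3(BJ)/6-31G(d), 13.1 kcal/mol at PBE0-D3(BJ)/def2-SVP, 14.1 kcal/mol at ωB97X-D/def2-SVP and 13.1 kcal/mol at ωB97M-V/def2-TZVP. The blind forecast of 30.0 kcal/mol for the barrier in electronic energy above the reactant at its lowest located minimum at ωB97M-V/def2-TZVP//B3LYP-D3(BJ)/def2-SVP in the gas phase lies 16.9 kcal/mol over the calculated value.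

The geometry comes next, starting with the bond at the quaternary carbon. The optimised structure has a C6-N7 distance of 1.49 Å at the reactant end of the path, and then a C6-N7 distance of 1.84 Å at the transition state. The forecast of 2.12 Å for C6-N7 is 0.28 Å longer than the calculated value.

The bond at the other bridgehead is the second one to check. Its story opens with an N4-C1 distance of 1.48 Å at the reactant end of the path and goes on to an N4-C1 distance of 1.78 Å at the transition state. The forecast of 2.02 Å for N4-C1 is 0.24 Å longer than the calculated value. Set side by side, N4-C1 at the transition state, 1.78 Å, is shorter than C6-N7, 1.84 Å.

The motion that carries the molecule over the top belongs to a single imaginary frequency of 521i cm-1. Of the stretching of the two breaking bonds in the imaginary mode, N4-C1 makes up 54%.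

Charges and bond orders come next. By bond order is meant the Wiberg bond order in the IAO basis, by charge the IAO charge, at B3LYP-D3(BJ)/def2-SVP. What of the two nitrogens on their way out? The reactant end has N7 with a charge of -0.12 e at the reactant end of the path and N4 with a charge of -0.10 e. The transition state has N7 with a charge of -0.06 e at the transition state and N4 with a charge of -0.04 e.

Bond orders tell how far each change has gone. The two breaking bonds stand at a bond order of 0.55 for C6-N7 and a bond order of 0.59 for N4-C1. In the ring that remains, the transition state has a bond order of 1.26 for C6-N2, a bond order of 1.26 for C1-N9 and a bond order of 1.55 for N9-N2. The nitrogen pair on its way to dinitrogen shows a bond order of 2.34 for N7-N4.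

Following the whole path, along the path the bonds change in one stage, and along the path C6-N7 and N4-C1 change together. The structure at the top has a synchronicity of 0.96 at the transition state. C6-N7 has covered 43% of the way to its product bond order at the transition state, and N4-C1 has covered 39% of the way to its product bond order. The two breaking bonds have made 41% of their change in bond order on average. The blind forecast that the transition state would be central holds: the transition state is central.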